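A forecaster handed this step sees the drawn structures, the bonds that change, the level and the medium, and no number from the calculation. The step as drawn is `[N-:2]=[N+:7]=[O:4].C[C:6](C)=[CH:8]C1OCCO1>>C[C:6]1(C)[N:2]=[N:7][O:4][C@@H:8]1C1OCCO1`. The step drawn here, read from left to right, is a 1,3-dipolar cycloaddition of nitrous oxide to an alkene. Partner A is `[N-:2]=[N+:7]=[O:4]`, which bears N2, O4 and N7, and partner B is `C[C:6](C)=[CH:8]C1OCCO1`, which bears C6 and C8.

In partner A, N7 stands in the middle of a three-atom chain, with N2 at one end and O4 at the other. In partner B, C6 carries two methyl groups and is double-bonded to C8, and C8 carries one hydrogen and a saturated five-membered ring with two oxygen atoms. The drawing asks for two new bonds, O4-C8 and N2-C6, and these close a five-membered ring of N2, N7, O4, C8 and C6. C8-C6 drops to a single bond, and O4-N7 drops to a single bond as well.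

From these structures the forecaster reasoned that nitrous oxide would be a sluggish partner. It reasoned that bending the stabilized chain toward the geometry of the ring would cost a great deal. Both alkene carbons should also have to pyramidalize. The forecaster judged that the distortion of both partners would dominate the barrier. The methyl groups on C6 should hinder the approach of N2, and the forecaster expected poorer overlap of the nitrogen end with that carbon. It concluded that N2-C6 would stay the longer forming distance and that O4-C8 would be somewhat more advanced. The forecaster thought that closing the ring would release only a moderate amount of energy. It inferred from this and from the distortion that the transition state should sit midway along the path.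

Now the energies: unless something else is named, an energy here is an electronic energy with zero-point energy at ωB97M-V/def2-TZVP on geometries from B3LYP-D3(BJ)/def2-SVP in the gas phase and a barrier is counted from the complex of the two partners. The path has a single stage. The calculation gives a barrier of 34.0 kcal/mol above the complex of the two partners, in electronic energy with zero-point energy at ωB97M-V/def2-TZVP//B3LYP-D3(BJ)/def2-SVP in the gas phase. The blind forecast of 30.0 kcal/mol for the barrier in electronic energy with zero-point energy above the complex of the two partners at ωB97M-V/def2-TZVP//B3LYP-D3(BJ)/def2-SVP in the gas phase proved 4.0 kcal/mol too low. For the step as a whole, the computed profile ends with a reaction energy that comes to -8.3 kcal/mol between the minima at the two ends of the path, in electronic energy with zero-point energy at ωB97M-V/def2-TZVP//B3LYP-D3(BJ)/def2-SVP in the gas phase.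

The next question is the geometry of the saddle point, beginning with the bond from oxygen to the carbon that carries the oxygen-containing ring. The optimised structure has O4-C8 measuring 2.10 Å at the transition state. The forecast of 2.10 Å for O4-C8 proved exactly right, which counts as a hit. At the other end of the chain, the same structure has N2-C6 measuring 2.03 Å. The forecast of 2.25 Å for N2-C6 proved 0.22 Å too long. The finished ring has O4-C8 measuring 1.43 Å at the product end of the path and N2-C6 measuring 1.49 Å.

What do the electrons do on the way up? For this question, bond orders are Wiberg bond orders in the IAO basis and charges are IAO charges, at B3LYP-D3(BJ)/def2-SVP. The separate partners offer the HOMO of partner B at -6.7 eV at B3LYP-D3(BJ)/def2-SVP and the LUMO of partner A at -0.5 eV at B3LYP-D3(BJ)/def2-SVP. The gap from the HOMO of partner A to the LUMO of partner B at B3LYP-D3(BJ)/def2-SVP, 9.6 eV, is larger than the gap from the HOMO of partner B to the LUMO of partner A at B3LYP-D3(BJ)/def2-SVP, 6.2 eV. At the saddle point, partner B has given up 0.18 e of charge at the transition state, and partner A has taken up 0.18 e of charge at the transition state. On the alkene carbon that bonds to oxygen, the calculation places -0.19 e on C8 at the reactant end of the path and -0.10 e on C8 at the transition state.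

The bonds of the old framework come next. The saddle point has O4-N7 with a bond order of 1.38 and C8-C6 with a bond order of 1.44, and the chain also keeps N2-N7 with a bond order of 2.10. Turning to the new bonds, the bond order of O4-C8 at the transition state, 0.32, is smaller than that of N2-C6, 0.40. O4-C8 stands at 34% of its change in bond order at the transition state, and N2-C6 stands at 43% of its change in bond order. The forecast that O4-C8 would be the more advanced bond and N2-C6 the longer one does not hold. The two forming bonds have made 39% of their change in bond order on average. Where on the path does this structure stand? The blind forecast that the transition state would be central does not hold: this is an early transition state.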